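Let us begin with what the forecaster could see, and what it could not see. It had the two reactants, `C[CH:9]=[O:6]` and `N[O:5][CH2:4]O`, and the single product `C[CH:9]([O:6][CH2:4]O)[O:5]N`. It had the list of bonds that change, and it knew the method and the medium. No number from the calculation reached it.

What do the drawings alone tell you? C9 and O6 are the two atoms of the carbonyl group, and C9 also carries a methyl group. C4 is a methylene carbon that holds a hydroxyl group and is tied to O5. O5 in turn bears the amino group. Set the reactants beside the product and you read the changes directly. O5-C9 forms. C4-O6 forms. C4-O5 breaks. C9-O6 drops to a single bond. The four reacting atoms C9, O6, C4 and O5 close a ring of four at the transition state.

How did the forecast go from there? The forecaster reasoned that a four-membered exchange of this kind would be costly, with orbitals that should overlap poorly. It thought that the carbonyl group would give up its double-bond character while the new single bonds were still weak. The forecaster argued that the hydroxyl group on C4 could feed lone-pair density into that carbon, and that C4 would therefore tolerate a cation-like arrangement. It expected the amino group to help O5 attack C9. The forecaster judged that the four-membered geometry would nevertheless set the cost of the step. It expected both carbon-oxygen contacts at C4 to be stretched, and it guessed that the breaking contact would be the shorter of the two. The forecaster reasoned that the count of bonds should leave the two sides about equal in energy, so the transition state should be central.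

Now to the saddle point itself. You look at the geometry of the ring, and the calculation gives lengths of 1.54 Å for O5-C9 and 2.20 Å for C4-O6 and 2.27 Å for C4-O5 at the transition state. The guess that the breaking contact would be the shorter of the two at C4 does not hold. Lengths are one measure, and bond orders are another. A word on definitions: bond orders are Wiberg bond orders in the IAO basis and charges are IAO charges, at B3LYP-D3(BJ)/def2-SVP on the data set's geometries. How far has each bond come? The calculation finds that O5-C9 has made 76% of its change in bond order at the transition state, and C4-O6 has made 32% of its change in bond order. For the breaking bond it finds that C4-O5 has made 78% of its change in bond order. Over the ring, on average the three forming and breaking bonds stand at 62% of their change in bond order. The carbonyl bond is described by C9-O6 with a bond order of 1.19.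

Next the energies, and you need a convention for them: unless something else is named, an energy here is an electronic energy at B3LYP-D3/TZVP in the gas phase, and a barrier is counted from the separate reactants, each as the data set optimised it on its own. The energies are the RGD1 data set's own, at B3LYP-D3/TZVP; the set assigned the saddle point to this reaction with a trained classifier and reports no path followed from it at a DFT level; bond orders and charges are ours, at B3LYP-D3(BJ)/def2-SVP on the data set's geometries. How high is the climb? The calculation gives a barrier of 49.9 kcal/mol in electronic energy at B3LYP-D3/TZVP in the gas phase (above the separate reactants, each as the data set optimised it on its own). Between the two sides it gives a reaction energy of -5.3 kcal/mol in electronic energy at B3LYP-D3/TZVP in the gas phase (between the molecules of the two sides, each as the data set optimised it on its own). At this level the calculation thus puts the product below the separate reactants, whereas the guess had the two sides about equal. For the way back it gives a reverse barrier of 55.2 kcal/mol in electronic energy at B3LYP-D3/TZVP in the gas phase (above the product as the data set optimised it on its own).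

Now take the guesses one at a time. On the height of the barrier: the blind forecast of 38.0 kcal/mol for the barrier in electronic energy at B3LYP-D3/TZVP in the gas phase (above the separate reactants, each as the data set optimised it on its own) came out 11.9 kcal/mol too low. On the forming contact at C4: the blind forecast of 2.05 Å for C4-O6 at the transition state came out 0.15 Å too short, which counts as a hit. On the breaking contact at C4: the forecast of 1.95 Å for C4-O5 came out 0.32 Å too short. On where the saddle point lies between the two sides: the blind forecast that the transition state would be central does not hold: the saddle point is late.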